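At the reactant end of the path stand the azide `[N-]=[N+]=Nc1ccc(Cl)cc1` and the alkyne `CC#CCCC`, every bond still as drawn, and the whole step is drawn as `Clc1ccc([N:4]=[N+:1]=[N-:6])cc1.CCC[C:2]#[C:9]C>>CCC[c:2]1[n:4](-c2ccc(Cl)cc2)[n:1][n:6][c:9]1C`.

As drawn, from left to right, this step is a 1,3-dipolar cycloaddition of an azide to an alkyne.

The azide is a chain of three nitrogen atoms on a chlorophenyl group. N4 is the atom bonded to the benzene ring, N1 stands in the middle of the chain and bears the formal positive charge, and N6 stands at the open end and bears the formal negative charge. The alkyne has its triple bond between C2 and C9. C2 carries a propyl chain and C9 a methyl group, and neither carbon bears a hydrogen. Two bonds must form. N4-C2 joins the nitrogen that carries the aryl group to the carbon that carries the propyl chain, and N6-C9 joins the terminal nitrogen to the carbon that carries the methyl group. No bond is drawn as breaking. Three nitrogen atoms from the azide and two carbon atoms from the alkyne make up the five-membered ring of the product, in which the chlorine atom, the propyl chain and the methyl group all remain in place.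

For the energies that come up below, unless something else is named, an energy here is an electronic energy at B3LYP-D3(BJ)/def2-SVP in the gas phase and a barrier is counted from the complex of the two partners. The bond orders are of Wiberg's kind, in the IAO basis. The path runs in one stage.

Where does the transition state lie? 28% of the stretch of the path in which the bonds change lies before the transition state. How high does it stand? The calculation finds a 23.1 kcal/mol barrier in electronic energy above the complex of the two partners at B3LYP-D3(BJ)/def2-SVP in the gas phase. Beside it stands a 27.4 kcal/mol barrier in electronic energy above the complex of the two partners at ωB97M-V/def2-TZVP//B3LYP-D3(BJ)/def2-SVP in the gas phase. How far have the two forming bonds come at that point? Early or late is judged here by the bond orders: on average the two forming bonds have come 23% of their way at the transition state (early under 40%, late over 60%), which makes it early; the place on the way, in per cent of the stretch, is a second measure.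

What do N4-C2 and N6-C9 look like beyond the saddle point? The point at 51% of the stretch of the path in which the bonds change has an electronic energy at B3LYP-D3(BJ)/def2-SVP in the gas phase of 13.3 kcal/mol above the complex of the two partners, with 2.12 Å for N4-C2 (bond order 0.49), 1.70 Å for N6-C9 (0.77). What lengths and bond orders do N4-C2 and N6-C9 reach towards the close of the stretch? The point at 96% of that stretch has an energy of -37.5 kcal/mol, with 1.51 Å for N4-C2 (bond order 1.11), 1.38 Å for N6-C9 (1.25).

At 96% of that stretch the path is not yet at its end: the energy there lies 22.1 kcal/mol above the minimum at the product end of the path. The whole path carries a -59.6 kcal/mol reaction energy in electronic energy between the minima at the two ends of the path at B3LYP-D3(BJ)/def2-SVP in the gas phase.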